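`N#C[C:3]#[N+:7][O-:1].O=C1C=C(F)C(=O)[CH:4]=[CH:6]1`

Let us start with the ring of reacting atoms at the saddle point: five of them, O1, N7 and C3 from one molecule, C4 and C6 from the other. The three-atom partner is `N#C[C:3]#[N+:7][O-:1]`, a chain in which C3 carries a cyano group, N7 has the formal positive charge and O1 the negative one. The two-atom partner is `O=C1C=C(F)C(=O)[CH:4]=[CH:6]1`, a six-membered ring with two carbonyl groups and two carbon-carbon double bonds. One of these double bonds bears the fluorine. The other one, C4-C6, bears only hydrogens, and that is the one we draw as reacting.

What has to happen, then? C3-C4 forms and O1-C6 forms, and these two new bonds give the product `N#C[C:3]1=[N:7][O:1][C@@H:6]2C(=O)C=C(F)C(=O)[C@H:4]12`. In the drawing, C3-N7 drops to a double bond, and C4-C6 drops to a single bond. The fluorinated double bond and both carbonyl groups are drawn the same on both sides of the arrow.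

Now we need energies, so we fix our convention once: unless something else is named, an energy here is an electronic energy at B3LYP-D3(BJ)/def2-SVP in the gas phase, and a barrier is counted from the separated molecules. The saddle point and the minima on both sides were optimised at that level, and every other level we write on the board is a single point on those structures.

How high is the climb at the level that found the structures? The calculation finds a barrier in electronic energy above the separated molecules at B3LYP-D3(BJ)/def2-SVP in the gas phase that comes to 9.9 kcal/mol. And where do we land on the product side? There we have a -30.1 kcal/mol reaction energy in electronic energy between the separate, relaxed molecules of the two sides at B3LYP-D3(BJ)/def2-SVP in the gas phase.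

What does the same step look like at the other levels? We keep the name of the method and change the basis set to begin with: in electronic energy in the gas phase, the change from B3LYP-D3(BJ)/def2-SVP to B3LYP-D3(BJ)/def2-TZVP//B3LYP-D3(BJ)/def2-SVP raises the barrier, counted from the separated molecules, by 2.4 kcal/mol. The product side at this level shows a -26.8 kcal/mol reaction energy in electronic energy between the separate, relaxed molecules of the two sides at B3LYP-D3(BJ)/def2-TZVP//B3LYP-D3(BJ)/def2-SVP in the gas phase.

Next on the board, in electronic energy in the gas phase, the change from B3LYP-D3(BJ)/def2-SVP to ωB97M-V/def2-TZVP//B3LYP-D3(BJ)/def2-SVP raises the barrier, counted from the separated molecules, by 3.3 kcal/mol. For the product side we write a -40.6 kcal/mol reaction energy in electronic energy between the separate, relaxed molecules of the two sides at ωB97M-V/def2-TZVP//B3LYP-D3(BJ)/def2-SVP in the gas phase.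

For the remaining level, in electronic energy in the gas phase, the change from B3LYP-D3(BJ)/def2-SVP to ωB97X-D/6-311+G(d,p)//B3LYP-D3(BJ)/def2-SVP raises the barrier, counted from the separated molecules, by 4.4 kcal/mol. Its entry for the product side is a -36.5 kcal/mol reaction energy in electronic energy between the separate, relaxed molecules of the two sides at ωB97X-D/6-311+G(d,p)//B3LYP-D3(BJ)/def2-SVP in the gas phase.

Let us put the four barriers in one line under the scheme: keeping the structures of the saddle point and of the minima on both sides as B3LYP-D3(BJ)/def2-SVP gave them, the barrier in electronic energy above the separated molecules in the gas phase is 9.9 kcal/mol at B3LYP-D3(BJ)/def2-SVP, 12.3 kcal/mol at B3LYP-D3(BJ)/def2-TZVP, 13.1 kcal/mol at ωB97M-V/def2-TZVP and 14.3 kcal/mol at ωB97X-D/6-311+G(d,p).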